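`COc1ccccc1[C:9]1=[CH:5][CH:2]=[CH:6][C@@H:1]1[SiH3:4]`

Start with the groups, and read them off with me. C1 carries a silyl group and one hydrogen. Its ring neighbour C9 carries a phenyl ring, and that phenyl ring has a methoxy group on the carbon next to the point of attachment. Here is the whole step as drawn: `COc1ccccc1[C:9]1=[CH:5][CH:2]=[CH:6][C@@H:1]1[SiH3:4]>>COc1ccccc1[C@@:9]1([SiH3:4])[CH:5]=[CH:2][CH:6]=[CH:1]1`. What kind of ring holds these two groups? You can count it: five carbons, C1, C9, C5, C2 and C6, so it is a cyclopentadiene. On the left the double bonds are C9-C5 and C2-C6. C1 is the one ring carbon with four single bonds, and C5, C2 and C6 each carry one hydrogen.

Now go to the right-hand side. What has become of the groups? C9 holds both the silyl group and the phenyl ring, and C1 keeps its hydrogen. So C9 is now the ring carbon with four single bonds, and you still have a ring of five carbons with two double bonds in it.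

Which bonds must change? Take silicon: Si4-C1 breaks and Si4-C9 forms, so the silyl group passes from one ring carbon to its neighbour, and C1 and C9 stay joined. Now take the ring. C9-C5 drops to a single bond, and C2-C6 drops to a single bond. C1-C6 rises to a double bond, and C5-C2 rises to a double bond. Does the phenyl ring take part? Its bond to C9 stands on both sides, and the methoxy group is untouched. Does any hydrogen move? None does: each stays on its carbon. Reactant and product hold the same atoms, so you are looking at an isomerisation: one bond forms, one breaks, and four change their order.

How high is the barrier for silicon to pass from C1 to C9?

Energies are electronic, at B3LYP-D3(BJ)/def2-SVP; the barrier is counted from the minimum at the reactant end of the path; each number in a solvent rests on single points at the gas-phase geometries and is set against the gas phase; 0.5 kcal/mol or less counts as about the same. For this passage of the silyl group the calculation gives a barrier of 13.8 kcal/mol in the gas phase. In acetonitrile the conductor-like model lowers the barrier by 0.1 kcal/mol and SMD lowers it by 0.2 kcal/mol: both count as about the same as in the gas phase. In toluene the conductor-like model lowers the barrier by 0.1 kcal/mol and SMD lowers it by 0.1 kcal/mol: both count as about the same as in the gas phase. In the conductor-like model the barrier comes out about the same in acetonitrile and in toluene: 0.0 kcal/mol apart. Charges are IAO charges. The labelled atoms are silicon Si4 and the ring carbons C1, C9, C5, C2 and C6; at them Si4-C1 breaks, Si4-C9 forms, C1-C6 and C5-C2 each rise to a double bond, and C9-C5 and C2-C6 each drop to a single bond. The labelled atoms bear about as much charge, whatever its sign, at the transition state as at the reactant end of the path. Take 100 steps computed alike whose labelled atoms bear about as much charge, signs aside, at the transition state: acetonitrile in the conductor-like model lowers the barrier in 46 of them, leaves it about the same in 36 and raises it in 18; this step is among the 36 with about the same barrier; in SMD acetonitrile leaves this step's barrier about the same.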